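In `CCS/[CH:2]=[CH:9]/[CH:7]=[CH2:6].CC(=O)OC[CH:5]=[O:1]>>CCS[C@H:2]1[CH:9]=[CH:7][CH2:6][C@H:5](COC(C)=O)[O:1]1` the bonds to be made are C6-C5 and C2-O1. What else has to change? C5-O1 drops to a single bond. C9-C2 and C6-C7 each drop to a single bond, and C7-C9 rises to a double bond. The product as drawn holds a six-membered ring closed through O1, with C2 carrying the sulfur and C5 carrying the acetoxymethyl group. The step drawn here, read from left to right, is a hetero-Diels-Alder reaction of a diene with a heterodienophile.

What does any barrier for this step rest on? It rests on structures, and those have a level of their own: the saddle point and the minima on both sides were optimised at B3LYP-D3(BJ)/def2-SVP. At the saddle point the reacting atoms form a ring of six atoms, and the shape is exo. Every other level is a single point on those geometries. Three questions stay open. How high is the barrier at each level? What is the reaction energy at each? By how much does each level differ from the geometry's own?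

The setting, unless another is named: electronic energy, B3LYP-D3(BJ)/def2-SVP, the gas phase, with a barrier measured from the separated molecules. Begin with the geometry's own level: the calculation finds a 10.6 kcal/mol barrier above the separated molecules, in electronic energy at B3LYP-D3(BJ)/def2-SVP in the gas phase. And the product side? Here stands a reaction energy of -31.7 kcal/mol between the separate, relaxed molecules of the two sides, in electronic energy at B3LYP-D3(BJ)/def2-SVP in the gas phase.

The first single point keeps the functional and exchanges the basis set. What does this one change do to the barrier? This level gives a 10.4 kcal/mol barrier above the separated molecules, in electronic energy at B3LYP-D3(BJ)/6-31G(d)//B3LYP-D3(BJ)/def2-SVP in the gas phase. For the product side it gives a reaction energy of -31.3 kcal/mol between the separate, relaxed molecules of the two sides, in electronic energy at B3LYP-D3(BJ)/6-31G(d)//B3LYP-D3(BJ)/def2-SVP in the gas phase. In electronic energy in the gas phase, the change from B3LYP-D3(BJ)/def2-SVP to B3LYP-D3(BJ)/6-31G(d)//B3LYP-D3(BJ)/def2-SVP moves the barrier, counted from the separated molecules, by 0.2 kcal/mol: the two values count as about the same.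

What happens if that basis set stays and another functional comes in? The second single point asks exactly this. Its answer is a 14.6 kcal/mol barrier above the separated molecules, in electronic energy at M06-2X/6-31G(d)//B3LYP-D3(BJ)/def2-SVP in the gas phase. On the product side stands a reaction energy of -37.3 kcal/mol between the separate, relaxed molecules of the two sides, in electronic energy at M06-2X/6-31G(d)//B3LYP-D3(BJ)/def2-SVP in the gas phase. In electronic energy in the gas phase, the change from B3LYP-D3(BJ)/def2-SVP to M06-2X/6-31G(d)//B3LYP-D3(BJ)/def2-SVP raises the barrier, counted from the separated molecules, by 4.0 kcal/mol.

One level remains, and it differs from the geometry's own in functional and in basis set at once. What is left to check there? The barrier comes out as a 16.9 kcal/mol barrier above the separated molecules, in electronic energy at ωB97X-D/6-311+G(d,p)//B3LYP-D3(BJ)/def2-SVP in the gas phase. The product side comes out as a reaction energy of -30.5 kcal/mol between the separate, relaxed molecules of the two sides, in electronic energy at ωB97X-D/6-311+G(d,p)//B3LYP-D3(BJ)/def2-SVP in the gas phase. In electronic energy in the gas phase, the change from B3LYP-D3(BJ)/def2-SVP to ωB97X-D/6-311+G(d,p)//B3LYP-D3(BJ)/def2-SVP raises the barrier, counted from the separated molecules, by 6.3 kcal/mol.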